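`CCOc1ccc(-[c:5]2[n:8][n:9][n:1](C)[n:3]2)cc1`

Notes to self on this tetrazole step. Start from the drawing. C5 carries the aryl ring with the ethoxy group para on it, and N1 carries the methyl group. N8 and N9 sit side by side in the five-membered ring and bear no substituent, while N3 stands between N1 and C5 on the other side. Reaction as drawn: `CCOc1ccc(-[c:5]2[n:8][n:9][n:1](C)[n:3]2)cc1>>CCOc1ccc([C:5]#[N+:3][N-:1]C)cc1.[N:8]#[N:9]`.

As drawn, from left to right, this step is a loss of dinitrogen from a 2,5-disubstituted tetrazole to a nitrile imine.

Reading the two sides: C5-N8 and N1-N9 break, so N8 and N9 leave as dinitrogen. C5, N3 and N1 stay joined as a chain, with the aryl ring still on C5 and the methyl group still on N1. That chain is drawn with a formal plus on N3 and a formal minus on N1.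

The forecaster reasoned that the delocalization of the five-membered ring would have to be destroyed. It also argued that the nitrile imine would be a high-energy dipole. The forecaster thought the aryl group on C5 would lower the barrier somewhat by conjugation, and it expected only a weak effect from the methyl group on N1. It guessed a figure for the barrier from those costs.

The forecaster reasoned that a nitrogen-nitrogen single bond would be weaker than a carbon-nitrogen bond. It thought that N1 would take up the developing lone pair more easily, whereas conjugation with the aryl ring should hold C5 to N8 for longer. It expected N1-N9 to stretch first, with C5-N8 following later. The forecaster concluded that a step giving up the ring for a costly dipole would have a late transition state. It pictured one concerted stage through a single transition state, since a ring-opened zwitterion would not be a minimum on this surface.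

Now the path itself. Barriers are counted from the minimum at the reactant end of the path; unless something else is named they are given in electronic energy, in the gas phase, at B3LYP-D3(BJ)/def2-SVP. Charges are IAO charges and bond orders are Wiberg bond orders in the IAO basis.

Where does the transition state lie? The transition state comes at 54% of the stretch of the path in which the bonds change. There, look at the two breaking bonds, C5-N8 and N1-N9: 54% into the stretch of the path in which the bonds change, the electronic energy at B3LYP-D3(BJ)/def2-SVP in the gas phase stands at 43.9 kcal/mol above the minimum at the reactant end of the path; C5-N8 is 1.83 Å long (bond order 0.51), N1-N9 is 2.12 Å long (0.36). The calculation finds a barrier of 43.9 kcal/mol in electronic energy above the minimum at the reactant end of the path at B3LYP-D3(BJ)/def2-SVP in the gas phase. Beside it stands a barrier of 51.3 kcal/mol in electronic energy above the minimum at the reactant end of the path at ωB97M-V/def2-TZVP//B3LYP-D3(BJ)/def2-SVP in the gas phase. On the height, the blind forecast of 42.0 kcal/mol for the barrier in electronic energy above the minimum at the reactant end of the path at B3LYP-D3(BJ)/def2-SVP in the gas phase was 1.9 kcal/mol too low, which counts as a hit. For the position of this saddle point, the blind forecast that the transition state would be late holds: judged by how far the bond changes have come, the transition state is late.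

Bond by bond, N1-N9 reaches half of its change at 32% of the stretch of the path in which the bonds change. C5-N8 reaches half of its change at 47% of that stretch. The blind forecast that N1-N9 would change before C5-N8 along the path has the numbers leaning its way: they put N1-N9 ahead, though not by enough on every measure for a firm call.

Then C5-N8 and N1-N9 once more: 97% into the stretch of the path in which the bonds change, the electronic energy at B3LYP-D3(BJ)/def2-SVP in the gas phase stands at 31.8 kcal/mol above the minimum at the reactant end of the path; C5-N8 is 2.41 Å long (bond order 0.09), N1-N9 is 2.54 Å long (0.08). Mind that the point at 97% of that stretch is not the path's end: its energy stands 7.0 kcal/mol above the minimum at the product end of the path. The calculation gives a reaction energy in electronic energy between the minima at the two ends of the path at B3LYP-D3(BJ)/def2-SVP in the gas phase that comes to 24.8 kcal/mol.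

How many stages does the path have? The blind forecast that the path would run in one stage holds: the path runs in one stage.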